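`CN(C)[C@@H]1[C@@H](C#N)[C@:8]2(C)[N:5]=[N:4][C@H:6]1[N:7]=[N:9]2`

The forecaster thought of a cage with two azo bridges between C8 and C6. I write the step down before anything else: `CN(C)[C@@H]1[C@@H](C#N)[C@:8]2(C)[N:5]=[N:4][C@H:6]1[N:7]=[N:9]2>>CN(C)[C@@H]1[C@@H](C#N)[C:8](C)=[N:5][N:4]=[CH:6]1.[N:7]#[N:9]`. The step drawn here, read from left to right, is a retro-Diels-Alder loss of dinitrogen from the bicyclic adduct of an azine and an alkene.

I read the drawing. The bridgeheads are C8 and C6. C8 carries a methyl group, and its ring neighbour carries the cyano group. C6 carries a hydrogen, and its ring neighbour carries the dimethylamino group. C8-N9 and N7-C6 break. N7 and N9 leave as dinitrogen, and N7-N9 rises to a triple bond. C8-N5 and C6-N4 rise to double bonds. N4-N5 drops to a single bond. A six-membered ring remains.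

Now the forecast, from the structures alone. The forecaster reasoned that losing dinitrogen would release a great deal of energy. It also expected the remaining ring to gain conjugation. The forecaster concluded that so strongly downhill a step should pass an early transition state. It reasoned that the two bonds would break in a pericyclic fashion. It thought the other azo bridge could accept the pi bonding developing at the bridgeheads. From these two points the forecaster inferred a figure for the barrier.

The two breaking bonds should stretch unequally. The forecaster argued that C8 would accommodate the loosening better as a fully substituted carbon. It expected little direct help at C6 from the lone pair of the dimethylamino group. It expected C8-N9 to stretch further than N7-C6 at the transition state. The forecaster guessed a separate length for each.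

I take the height first. Unless the sentence names something else, read every energy as enthalpy at ωB97M-V/def2-TZVP on geometries from B3LYP-D3(BJ)/def2-SVP in the gas phase and every barrier as measured from the minimum at the reactant end of the path. The calculation gives a barrier of 10.1 kcal/mol at ωB97M-V/def2-TZVP//B3LYP-D3(BJ)/def2-SVP in the gas phase, in enthalpy, above the minimum at the reactant end of the path. The blind forecast of 20.0 kcal/mol for the barrier in enthalpy above the minimum at the reactant end of the path at ωB97M-V/def2-TZVP//B3LYP-D3(BJ)/def2-SVP in the gas phase came out 9.9 kcal/mol too high. The whole step comes with a reaction energy of -38.7 kcal/mol at ωB97M-V/def2-TZVP//B3LYP-D3(BJ)/def2-SVP in the gas phase, in enthalpy, between the minima at the two ends of the path.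

Next, the shape of the path. The path runs in one stage. Its saddle point carries a single imaginary frequency of 523i cm-1.

I follow the bond from C8 to N9. The path opens with a C8-N9 distance of 1.49 Å at the reactant end of the path, and the saddle point has a C8-N9 distance of 1.86 Å at the transition state. The forecast of 2.15 Å for C8-N9 came out 0.29 Å too long.

The same question goes to the bond from N7 to C6. Here I start from an N7-C6 distance of 1.47 Å at the reactant end of the path and arrive at an N7-C6 distance of 1.77 Å at the transition state. The forecast of 1.95 Å for N7-C6 came out 0.18 Å too long. Side by side, C8-N9 at the transition state, 1.86 Å, is longer than N7-C6, 1.77 Å.

The motion at the saddle point is my next check. Of the stretching of the two breaking bonds in the imaginary mode, C8-N9 makes up 51%. Of the stretching of the two breaking bonds in the imaginary mode, N7-C6 makes up 49%.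

Now the electrons. Charges are IAO charges and bond orders are Wiberg bond orders in the IAO basis, at B3LYP-D3(BJ)/def2-SVP. I start with the leaving pair of nitrogens. The path begins with N9 with a charge of -0.11 e at the reactant end of the path and moves to N9 with a charge of -0.05 e at the transition state. For its partner I see N7 with a charge of -0.10 e at the reactant end of the path, then N7 with a charge of -0.04 e at the transition state.

On to the bonds at the saddle point. The ring bonds show a C8-N5 bond order of 1.28, a C6-N4 bond order of 1.27 and an N4-N5 bond order of 1.52. Between the leaving nitrogens stands an N9-N7 bond order of 2.35. The two breaking bonds have a C8-N9 bond order of 0.52 and an N7-C6 bond order of 0.60.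

How far have they come? C8-N9 has covered 45% of the way to its product bond order. N7-C6 has covered 39% of the way to its product bond order. The optimised structure also has a synchronicity of 0.93 at the transition state. On average the two breaking bonds stand at 42% of their change in bond order at the transition state. The blind forecast that the transition state would be early does not hold: this is a central transition state.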